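Study note, drawing first, groups at the reacting atoms: `COC(OC)[C:9](=[O:2])[CH:5]=[C:7]=[O:4].[CH:10]#[CH:3]>>COC(OC)[c:9]1[o:2][cH:10][cH:3][c:7](=[O:4])[cH:5]1`. On the left, `COC(OC)[C:9](=[O:2])[CH:5]=[C:7]=[O:4]` has a dimethoxymethyl group on C9, the carbonyl carbon whose oxygen O2 takes part, while `[CH:10]#[CH:3]`, acetylene, carries one hydrogen on each of C10 and C3. The step drawn here, read from left to right, is a [4+2] cycloaddition of an alpha-oxoketene with an alkyne to a 4H-pyran-4-one. The ketene unit of the left-hand molecule runs from C5 through C7 to O4; C5 carries one hydrogen, and C7, the central ketene carbon, carries none. Two new bonds appear on the product side. O2-C10 forms between the carbonyl oxygen and one alkyne carbon. C7-C3 forms between the central ketene carbon and the other alkyne carbon. The product `COC(OC)[c:9]1[cH:5][c:7](=[O:4])[cH:3][cH:10][o:2]1` is one molecule with a single six-membered ring, one oxygen in the ring and a ketone group on it. O4 is that ketone's oxygen, on C7. No connection between two atoms is gone, and what remains is a shift of drawn bond orders. O2-C9 drops to a single bond. C5-C7 drops to a single bond as well. C9-C5 rises to a double bond. C10-C3 goes from a triple bond to a double bond. Both reaction energies are taken between the separate, relaxed molecules of the two sides, the reactant side's energy being taken off the product side's; the level is B3LYP-D3(BJ)/def2-SVP in the gas phase, for geometries and harmonic frequencies too; the class is one in which two molecules become one; free energies are for ideal gases at 298.15 K, each species at 1 atm. This step has an electronic reaction energy of -61.8 kcal/mol; in free energy it stands at -44.4 kcal/mol: a correction of +17.4 kcal/mol. Two molecules end as one, so free motion has turned into vibration: the entropy term alone comes to +13.0 kcal/mol; beside the entropy term stands +4.4 kcal/mol of zero-point energy and thermal enthalpy. Across all classes, over 22,021 computed steps in which two molecules become one (none larger than 28 non-hydrogen atoms), the median correction is +18.1 kcal/mol, four in five from +16.1 kcal/mol to +19.7 kcal/mol; for a similar step of a class not counted here: add 18.1 kcal/mol to its electronic reaction energy; margin 2.0 kcal/mol. That margin comes from the classes counted, most of them cycloadditions, and does not hold for every class: many steps that join two molecules add only about 15 kcal/mol. Among 277 counted steps of this class the median correction is +18.8 kcal/mol; +17.5 kcal/mol to +20.1 kcal/mol holds four in five; the step told here stands under that range. To estimate the reaction energy in free energy of a further step of this class, add 18.8 kcal/mol to its electronic reaction energy and allow 1.3 kcal/mol, as far as that range reaches from the median; the margins told here describe the correction's spread, not the reaction energy's accuracy. The coarser rule, worked on this step, gives -43.7 kcal/mol where the calculation has -44.4 kcal/mol: 0.7 kcal/mol apart, inside the coarser rule's margin of 2.0 kcal/mol. Worked with the class's median, -61.8 kcal/mol plus 18.8 kcal/mol comes to -43.0 kcal/mol, 1.4 kcal/mol from the computed -44.4 kcal/mol, outside the class's margin of 1.3 kcal/mol; the nearer estimate is the coarser one.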